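A: The forecaster thought first of a flat five-membered ring that would have to give up its delocalization. The starting structure is `C[c:4]1[cH:7][cH:8][n:3](C)[n:9]1`, and the product is `CC1=C[C@@H]2N(C)N12`.

B: What do the drawn structures require?

A: C8 and N9 are both neighbours of N3, and C8-N9 forms. That closes a ring of three atoms, N3, C8 and N9. The remaining atoms C4 and C7 make, with C8 and N9, a ring of four. No bond breaks as drawn.

B: How did the forecaster get from there to a barrier?

A: The forecaster reasoned that two costs would have to be paid on the way up. It expected the delocalization of the ring to be destroyed as N9 and C8 pyramidalize. It also expected the bicyclic product to lie very high above the reactant. The forecaster judged the two methyl groups to be spectators. The forecaster argued that this diazole ring should have somewhat less delocalization to give up than a carbocycle would.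

B: And the position of the saddle point?

A: The forecaster reasoned that the transition state should look like the product because the product was expected to be so much less stable. It therefore guessed a late transition state. The forecaster pictured the C8 to N9 separation as contracted from its nonbonded value toward the final single bond.

B: Then the calculation. Geometry before energy, please.

A: On the course of the path, the path has a single stage. The calculation gives C8-N9 at 1.90 Å at the transition state, and the mode that crosses the saddle point has a single imaginary frequency of 1003i cm-1. At the other end the calculation gives C8-N9 at 1.47 Å at the product end of the path.

B: How much of a bond is that at the saddle point?

A: One convention is needed here: the charges are IAO charges and the bond orders are of Wiberg's kind, in the IAO basis, at B3LYP-D3(BJ)/def2-SVP. The calculation gives C8-N9 with a bond order of 0.48 at the transition state, and C8-N9 stands at 41% of its change in bond order. Around the ring it finds C7-C4 with a bond order of 1.60 and C4-N9 with a bond order of 1.16.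

B: Do the charges on the two closing atoms move?

A: The calculation puts -0.10 e on C8 at the reactant end of the path and -0.27 e on N9. At the saddle point it puts 0.20 e on C8 at the transition state and -0.39 e on N9.

B: Now the energies. Under which convention?

A: For all of them, the level is M06-2X/def2-TZVP//B3LYP-D3(BJ)/def2-SVP in the gas phase and the energies are given in electronic energy, unless something else is named; a barrier is counted from the minimum at the reactant end of the path. The calculation gives a reaction energy of 79.6 kcal/mol in electronic energy between the minima at the two ends of the path at M06-2X/def2-TZVP//B3LYP-D3(BJ)/def2-SVP in the gas phase.

B: And the climb, with different functionals?

A: According to the calculations, the same saddle point gives a barrier in electronic energy above the minimum at the reactant end of the path in the gas phase of 112.1 kcal/mol at B3LYP-D3(BJ)/def2-SVP, 106.6 kcal/mol at ωB97M-V/def2-TZVP and 108.7 kcal/mol at M06-2X/def2-TZVP.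

B: Take the guesses one at a time. The height?

A: On the height, the blind forecast of 70.0 kcal/mol for the barrier in electronic energy above the minimum at the reactant end of the path at M06-2X/def2-TZVP//B3LYP-D3(BJ)/def2-SVP in the gas phase came out 38.7 kcal/mol too low.

B: The place of the saddle point on the path?

A: On that, the blind forecast that the transition state would be late does not hold: the saddle point is central.

B: And the new bond?

A: On its length, the blind forecast of 1.92 Å for C8-N9 at the transition state came out 0.02 Å too long, which counts as a hit.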